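`C[S@@:5]([CH2:1][CH3:2])=[N:7]S(=O)(=O)c1ccoc1`

The sulfur atom S5 of the reactant carries a methyl group and an ethyl group and is double-bonded to N7. The ethyl group is attached through C1, and its C2 bears H2. N7 carries a sulfonyl group, which in turn bears a furan ring. The step as drawn is `C[S@@:5]([CH2:1][CH3:2])=[N:7]S(=O)(=O)c1ccoc1>>[CH2:2]=[CH2:1].C[S:5][NH:7]S(=O)(=O)c1ccoc1`. As drawn, from left to right, this step is a syn elimination of a sulfilimine over five centres, the nitrogen taking the beta hydrogen, giving an alkene and a sulfenamide. In the drawing, the H2-N7 bond forms, H2-C2 breaks, C1-S5 breaks, S5-N7 drops to a single bond and C2-C1 rises to a double bond. The two carbons leave as ethylene, `[CH2:2]=[CH2:1]`, while S5 keeps its methyl group and N7, which now carries the former H2 in `CSNS(=O)(=O)c1ccoc1`.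

The forecaster reasoned that the sulfonyl group would drain electron density from N7 and make it a weaker internal base. It reasoned that this would push the barrier up. The forecaster judged that the plain ethyl group would give no special help at the carbon end. The barrier should then lie above that of a small sulfoxide, because the internal base should be weakened more than the leaving carbon-sulfur bond. For the overall energy, ethylene would count as the least stabilised alkene product. The forecaster expected that the pi bond and the nitrogen-hydrogen bond gained would not fully compensate for the carbon-sulfur and carbon-hydrogen bonds lost. The reaction should then be uphill in electronic energy.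

For the numbers that now enter, energies are given in electronic energy at ωB97M-V/def2-TZVP//B3LYP-D3(BJ)/def2-SVP in the gas phase and a barrier is counted from the reactant at its lowest located minimum, unless something else is named. The reactant faces a barrier of 34.6 kcal/mol in electronic energy above the reactant at its lowest located minimum at ωB97M-V/def2-TZVP//B3LYP-D3(BJ)/def2-SVP in the gas phase. The blind forecast of 31.0 kcal/mol for the barrier in electronic energy above the reactant at its lowest located minimum at ωB97M-V/def2-TZVP//B3LYP-D3(BJ)/def2-SVP in the gas phase lies 3.6 kcal/mol under the calculated value. The same saddle point can be quoted at several levels: the barrier in electronic energy above the reactant at its lowest located minimum in the gas phase, always with the saddle point and the minima on both sides as optimised at B3LYP-D3(BJ)/def2-SVP, comes to 22.4 kcal/mol at B3LYP-D3(BJ)/def2-SVP, 27.3 kcal/mol at ωB97X-D/def2-SVP, 33.5 kcal/mol at ωB97X-D/def2-TZVP and 34.6 kcal/mol at ωB97M-V/def2-TZVP. Set against B3LYP-D3(BJ)/def2-SVP, ωB97X-D/def2-SVP//B3LYP-D3(BJ)/def2-SVP raises the barrier, counted from the reactant at its lowest located minimum, by 4.9 kcal/mol; both barriers are in electronic energy in the gas phase. In the same way, set against B3LYP-D3(BJ)/def2-SVP, ωB97X-D/def2-TZVP//B3LYP-D3(BJ)/def2-SVP raises the barrier, counted from the reactant at its lowest located minimum, by 11.1 kcal/mol; both barriers are in electronic energy in the gas phase.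

Where the step leads is the remaining question. The step closes with a 1.4 kcal/mol reaction energy in electronic energy between the minima at the two ends of the path at ωB97M-V/def2-TZVP//B3LYP-D3(BJ)/def2-SVP in the gas phase. The path also carries a -6.1 kcal/mol reaction energy in electronic energy between the minima at the two ends of the path at B3LYP-D3(BJ)/def2-SVP in the gas phase. The step also has a 5.8 kcal/mol reaction energy in electronic energy between the separate, relaxed molecules of the two sides at ωB97M-V/def2-TZVP//B3LYP-D3(BJ)/def2-SVP in the gas phase. The blind forecast of 8.0 kcal/mol for the reaction energy in electronic energy between the separate, relaxed molecules of the two sides at ωB97M-V/def2-TZVP//B3LYP-D3(BJ)/def2-SVP in the gas phase lies 2.2 kcal/mol over the calculated value.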